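I start with the drawing: `CC(C)[C:5](/[CH:7]=[N:8]/C)=[N+:4]=[N-:2]>>CC(C)[c:5]1[cH:7][n:8](C)[n:2][n:4]1`. On the left, C5 carries the isopropyl group and the diazo group, with N4 bonded to C5 and N2 at the end of the chain. Beside C5 stands C7, a carbon with one hydrogen, double-bonded to N8. N8 carries a methyl group. The step drawn here, read from left to right, is a ring closure of an alpha-diazoimine to a 1,2,3-triazole.

Now the right side. I count a ring of five atoms: C5, C7, N8, N2 and N4. The new bond as drawn is N8-N2, so N8-N2 forms and the ring closes. The isopropyl group stays on C5 and the methyl group stays on N8.

I take the saddle point and the minima on both sides as optimised at B3LYP-D3(BJ)/def2-SVP. That is the geometry's own level. Every other level is a single point on those geometries. So I have three questions. How high is the barrier to this ring closure? What does each other level give on the same structures? How far does each of those numbers stand from the geometry's own level? What follows is electronic energy at B3LYP-D3(BJ)/def2-SVP in the gas phase wherever nothing else is named, with each barrier counted from the reactant at its lowest located minimum.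

I begin at the geometry's own level, where the ring closure has a barrier in electronic energy above the reactant at its lowest located minimum at B3LYP-D3(BJ)/def2-SVP in the gas phase that comes to 10.3 kcal/mol. I go on through the list and write down a barrier in electronic energy above the reactant at its lowest located minimum at B3LYP-D3(BJ)/def2-TZVP//B3LYP-D3(BJ)/def2-SVP in the gas phase that comes to 10.9 kcal/mol. The next entry for this ring closure is a barrier in electronic energy above the reactant at its lowest located minimum at M06-2X/6-311+G(d,p)//B3LYP-D3(BJ)/def2-SVP in the gas phase that comes to 13.1 kcal/mol. Then I come to a barrier in electronic energy above the reactant at its lowest located minimum at ωB97X-D/6-311+G(d,p)//B3LYP-D3(BJ)/def2-SVP in the gas phase that comes to 10.9 kcal/mol. The list of barriers closes with a barrier in electronic energy above the reactant at its lowest located minimum at ωB97X-D/def2-TZVP//B3LYP-D3(BJ)/def2-SVP in the gas phase that comes to 11.7 kcal/mol.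

Now the whole step, from the open chain to the ring. I note a reaction energy in electronic energy between the separate, relaxed molecules of the two sides at B3LYP-D3(BJ)/def2-SVP in the gas phase that comes to -22.2 kcal/mol. Beside it I put a reaction energy in electronic energy between the separate, relaxed molecules of the two sides at B3LYP-D3(BJ)/def2-TZVP//B3LYP-D3(BJ)/def2-SVP in the gas phase that comes to -20.2 kcal/mol. Then comes a reaction energy in electronic energy between the separate, relaxed molecules of the two sides at M06-2X/6-311+G(d,p)//B3LYP-D3(BJ)/def2-SVP in the gas phase that comes to -25.7 kcal/mol. The list ends with a reaction energy in electronic energy between the separate, relaxed molecules of the two sides at ωB97X-D/6-311+G(d,p)//B3LYP-D3(BJ)/def2-SVP in the gas phase that comes to -27.3 kcal/mol and a reaction energy in electronic energy between the separate, relaxed molecules of the two sides at ωB97X-D/def2-TZVP//B3LYP-D3(BJ)/def2-SVP in the gas phase that comes to -26.8 kcal/mol.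

Back to the barrier, for my third question. I keep the same order of levels. Set against B3LYP-D3(BJ)/def2-SVP, B3LYP-D3(BJ)/def2-TZVP//B3LYP-D3(BJ)/def2-SVP moves the barrier, counted from the reactant at its lowest located minimum, by 0.6 kcal/mol, which counts as about the same, both in electronic energy in the gas phase. Next, set against B3LYP-D3(BJ)/def2-SVP, M06-2X/6-311+G(d,p)//B3LYP-D3(BJ)/def2-SVP raises the barrier, counted from the reactant at its lowest located minimum, by 2.8 kcal/mol, both in electronic energy in the gas phase. Then, set against B3LYP-D3(BJ)/def2-SVP, ωB97X-D/6-311+G(d,p)//B3LYP-D3(BJ)/def2-SVP moves the barrier, counted from the reactant at its lowest located minimum, by 0.6 kcal/mol, which counts as about the same, both in electronic energy in the gas phase. Finally, set against B3LYP-D3(BJ)/def2-SVP, ωB97X-D/def2-TZVP//B3LYP-D3(BJ)/def2-SVP raises the barrier, counted from the reactant at its lowest located minimum, by 1.4 kcal/mol, both in electronic energy in the gas phase.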